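What correction separates the two barriers of this step, and what margin belongs on a further step of its class?

In the reaction `CC[C:6](=O)[NH:2][CH3:9]>>CC[C:6](=O)[NH2+:2][CH2-:9]`, nitrogen N2 stands between the carbonyl carbon C6 and the methyl carbon C9, and it bears one hydrogen of its own. A class here gathers steps in which the same bonds change; in this step a hydrogen-nitrogen bond forms and a carbon-hydrogen bond breaks; its fellow members are steps that start from one molecule, from two public data sets, recomputed here. In the steps of one class the same bonds change and the same ones share an atom; the members have at most 9 non-hydrogen atoms.

The reactant `CC[C:6](=O)[NH:2][CH3:9]` is a secondary amide with no formal charge on any atom. Its acyl part is a propanoyl group: C6 bears the carbonyl oxygen and an ethyl group, and its remaining bond runs to N2. Carbon C9 carries three hydrogens, and H9 is one of them. C9 and N2 are bonded to each other, and H9 is the only atom that changes partner. Within this one molecule, C9-H9 breaks and N2-H9 forms. In the product `[CH2-:9][NH2+:2][C:6](=O)CC`, the new bond gives N2 a second hydrogen and a formal positive charge, while C9, now a methylene end with two hydrogens, bears a formal negative charge. The two formal charges stand on neighbouring atoms, and the molecule as a whole carries none.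

The two barriers told here count from the minimum at the reactant end of the path; in this class one molecule passes through the saddle point; all at B3LYP-D3(BJ)/def2-SVP, geometries and harmonic frequencies too, as an ideal gas at 298.15 K and 1 atm. From electronic to Gibbs free energy a barrier adds three changes: zero-point energy, thermal enthalpy, and entropy times minus the temperature. A correction of -3.9 kcal/mol leads from this step's barrier of 98.4 kcal/mol in electronic energy to 94.5 kcal/mol in free energy. 197 steps of the class are counted: their median correction is -3.7 kcal/mol, and four of five run from -4.4 kcal/mol to -3.0 kcal/mol; this step's correction lies inside that range. Taking 3.7 kcal/mol off the electronic barrier of each of these steps gave the one in free energy to within 0.7 kcal/mol in at least four cases in five: the margin to keep. On this step the rule predicts 94.7 kcal/mol, the calculation finds 94.5 kcal/mol, 0.2 kcal/mol away, inside the margin.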